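`C[C:8](=[O:4])[SiH2:3]c1ccco1`

In the reactant, two carbon groups sit on the silicon atom Si3: an acetyl group, bonded through its carbonyl carbon C8, and a furan ring, bonded through the ring carbon next to the ring oxygen. Two hydrogens complete the four bonds at Si3. C8 bears the methyl group of the acetyl unit and a double bond to O4, and O4 is separated from Si3 by C8 alone. With labels on the reacting atoms, the step is drawn as `C[C:8](=[O:4])[SiH2:3]c1ccco1>>C[C:8][O:4][SiH2:3]c1ccco1`. The step drawn here, read from left to right, is a 1,2-shift of silicon from carbon to oxygen in an acylsilane. The reactant is thus a neutral acylsilane with one terminal oxygen at C8. On the product side Si3-O4 is a new bond, and Si3-C8 is lost. C8-O4 drops to a single bond, and O4 now links C8 to Si3 as a bridging oxygen. The product is a neutral carbene: C8 has two bonds as drawn, one to O4 and one to the methyl carbon, where the reactant drew four bonds counting the double bond twice.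
A single level serves throughout, B3LYP-D3(BJ)/def2-SVP in the gas phase, for geometries and harmonic frequencies too; in this class one molecule becomes another; a reaction energy here is the product side's energy less the reactant side's, taken between the reactant and the product, each at its lowest located minimum. For this step the calculation gives a reaction energy of 33.4 kcal/mol in electronic energy and of 32.8 kcal/mol with zero-point energy: its correction is -0.6 kcal/mol. With the count of molecules unchanged no vibration is won from free motion or lost to it; each vibration holds zero-point energy even at absolute zero, and the correction comes from how stiff the vibrations are on either side. Over all 14,077 computed steps in which one molecule becomes another, whatever their class, none larger than 26 non-hydrogen atoms, the median correction is 0.0 kcal/mol, four in five from -0.9 kcal/mol to +1.8 kcal/mol; without a class to go by, the estimate is the electronic reaction energy itself, give or take 1.8 kcal/mol. Set apart as this class, 105 counted steps show a median correction of -0.7 kcal/mol, with -0.9 kcal/mol to -0.3 kcal/mol for four in five; this step lies inside that range. For a further step of the class: take 0.7 kcal/mol off its electronic reaction energy to obtain the one with zero-point energy; margin 0.4 kcal/mol, that range's farthest reach from its median; what the margin covers is the correction's spread, not the error of a reaction energy. Worked on this step, the rule by the count of molecules keeps 33.4 kcal/mol; computed: 32.8 kcal/mol; 0.6 kcal/mol apart, inside the count's margin of 1.8 kcal/mol. With the class's median instead, 33.4 kcal/mol less 0.7 kcal/mol makes 32.7 kcal/mol, 0.1 kcal/mol away from the computed 32.8 kcal/mol, inside the class's margin of 0.4 kcal/mol; here the class's rule comes nearer.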